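In `N/[N:3]=[N+:2](\[O-:9])[CH:1]=O>>N/[N:3]=[N:2]\[O:9][CH:1]=O`, which bonds have to be made and broken, and how high is the barrier of this step?

C1-O9 has to be made and C1-N2 has to be broken. In this step, as in every member of its class, a carbon-oxygen bond forms and a carbon-nitrogen bond breaks; the members are steps that start from one molecule, all from a public data set and recomputed here. The class takes in which changing bonds share an atom and leaves out all else in a structure; in size the members go up to 10 non-hydrogen atoms.

Take the reactant atom by atom. It is a neutral molecule of six non-hydrogen atoms, with no ring. An amino group sits on N3, and N3 is joined by a double bond to N2. N2 carries a formal positive charge and has three neighbours: N3, O9 and C1. O9 is bonded to N2 alone and carries a formal negative charge. C1 is the carbon of a formyl group: it bears one hydrogen and a doubly bonded oxygen, and its remaining bond goes to N2. In the step, the formyl carbon C1 leaves N2 and attaches to O9, the neighbouring atom. At the saddle point C1, N2 and O9 form a ring of three atoms, with N3 outside it. In the product, O9 links N2 and C1, N2 has two neighbours, and the formal charges are gone from both N2 and O9.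

Geometries from B3LYP-D3(BJ)/def2-SVP; on them electronic energies in the gas phase, barriers from the minimum at the reactant end of the path. This step's barrier is 30.6 kcal/mol at B3LYP-D3(BJ)/def2-SVP and 28.4 kcal/mol at ωB97M-V/def2-TZVP: it moves by -2.2 kcal/mol. That move has a median of +0.6 kcal/mol in its class (145 steps computed alike) and runs from -2.4 kcal/mol to +2.8 kcal/mol in eight of ten: this step lies inside that span. The class moves by +0.6 kcal/mol in the median, by less than its allowance; on a single step the median may help or not; for a next step computed alike expect the barrier at ωB97M-V/def2-TZVP within 3.0 kcal/mol of its barrier at B3LYP-D3(BJ)/def2-SVP plus the class's median: the sum lay that near in eight of ten or more of the steps counted. Taken as it is, this step's barrier at B3LYP-D3(BJ)/def2-SVP misses the one at ωB97M-V/def2-TZVP by 2.2 kcal/mol; with the median added it reads 31.2 kcal/mol and misses by 2.8 kcal/mol: within the allowance; here the barrier at B3LYP-D3(BJ)/def2-SVP taken as it is lies nearer than the sum. This step belongs to the 145 steps counted.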